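Two new bonds have to be made in `C[N+:3](=[CH2:7])[N-:9]C(=O)C(F)(F)F.N#CC[CH:6]=[CH2:8]>>C[N:3]1[CH2:7][CH2:8][C@@H:6](CC#N)[N:9]1C(=O)C(F)(F)F`: C7-C8 and N9-C6. The drawing marks no bond as broken outright; C7-N3 drops to a single bond, and C8-C6 drops to a single bond. On the left-hand molecule, N3 carries a formal positive charge, a methyl group and the methylene end C7, and it is bonded to N9, which carries a formal negative charge and the trifluoroacetyl group. On the right-hand molecule, C8 is the methylene end of the alkene and C6 bears the cyanomethyl group. C7 joins C8 and C6 joins N9, so N3, C7, C8, C6 and N9 close a five-membered ring in the product, where both formal charges are gone. The step drawn here, read from left to right, is a 1,3-dipolar cycloaddition of an azomethine imine to an alkene.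

The saddle point of this step, endo in shape, and the minima on both sides were optimised at B3LYP-D3(BJ)/def2-SVP. Every other level named here is a single point on those geometries. How high is the barrier, and how far does its number differ from level to level? What does it come to when counted from the complex of the two partners?

Energies are given in electronic energy at B3LYP-D3(BJ)/def2-SVP in the gas phase and a barrier is counted from the separated molecules, unless something else is named. The geometry's own level yields a barrier of 2.6 kcal/mol at B3LYP-D3(BJ)/def2-SVP in the gas phase, in electronic energy, above the separated molecules. The first single point on these geometries delivers a barrier of 1.7 kcal/mol at B3LYP-D3(BJ)/6-31G(d)//B3LYP-D3(BJ)/def2-SVP in the gas phase, in electronic energy, above the separated molecules. The same saddle point also carries a barrier of 10.2 kcal/mol at B3LYP-D3(BJ)/6-31G(d)//B3LYP-D3(BJ)/def2-SVP in the gas phase, in electronic energy, above the complex of the two partners. One caution: in a basis of this size each partner borrows the other's basis functions once the two are close, which lowers the complex and the transition state by a few kcal/mol against the separated molecules (basis-set superposition). Which values belong to the second single point, with its change of density functional? This calculation brings a barrier of 1.8 kcal/mol at PBE0-D3(BJ)/def2-SVP//B3LYP-D3(BJ)/def2-SVP in the gas phase, in electronic energy, above the separated molecules. Its saddle point also carries a barrier of 8.6 kcal/mol at PBE0-D3(BJ)/def2-SVP//B3LYP-D3(BJ)/def2-SVP in the gas phase, in electronic energy, above the complex of the two partners. Two further levels remain. The third single point delivers a barrier of 6.1 kcal/mol at M06-2X/6-31G(d)//B3LYP-D3(BJ)/def2-SVP in the gas phase, in electronic energy, above the separated molecules. The fourth yields a barrier of 8.6 kcal/mol at ωB97X-D/6-311+G(d,p)//B3LYP-D3(BJ)/def2-SVP in the gas phase, in electronic energy, above the separated molecules.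

The whole step, from the two molecules to the ring, has its own number at each level. The geometry's own level returns a -46.5 kcal/mol reaction energy at B3LYP-D3(BJ)/def2-SVP in the gas phase, in electronic energy, between the separate, relaxed molecules of the two sides. The first two single points deliver a -46.8 kcal/mol reaction energy at B3LYP-D3(BJ)/6-31G(d)//B3LYP-D3(BJ)/def2-SVP in the gas phase, in electronic energy, between the separate, relaxed molecules of the two sides and a -55.1 kcal/mol reaction energy at PBE0-D3(BJ)/def2-SVP//B3LYP-D3(BJ)/def2-SVP in the gas phase, in electronic energy, between the separate, relaxed molecules of the two sides. The remaining two yield a -52.7 kcal/mol reaction energy at M06-2X/6-31G(d)//B3LYP-D3(BJ)/def2-SVP in the gas phase, in electronic energy, between the separate, relaxed molecules of the two sides and a -47.7 kcal/mol reaction energy at ωB97X-D/6-311+G(d,p)//B3LYP-D3(BJ)/def2-SVP in the gas phase, in electronic energy, between the separate, relaxed molecules of the two sides.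

How far does each single point stand from the geometry's own level? Taken in the same order, in electronic energy in the gas phase, the change from B3LYP-D3(BJ)/def2-SVP to B3LYP-D3(BJ)/6-31G(d)//B3LYP-D3(BJ)/def2-SVP moves the barrier, counted from the separated molecules, by 0.9 kcal/mol: the two values count as about the same. For the second single point, in electronic energy in the gas phase, the change from B3LYP-D3(BJ)/def2-SVP to PBE0-D3(BJ)/def2-SVP//B3LYP-D3(BJ)/def2-SVP moves the barrier, counted from the separated molecules, by 0.8 kcal/mol: the two values count as about the same. With the third, in electronic energy in the gas phase, the change from B3LYP-D3(BJ)/def2-SVP to M06-2X/6-31G(d)//B3LYP-D3(BJ)/def2-SVP raises the barrier, counted from the separated molecules, by 3.5 kcal/mol. Finally, in electronic energy in the gas phase, the change from B3LYP-D3(BJ)/def2-SVP to ωB97X-D/6-311+G(d,p)//B3LYP-D3(BJ)/def2-SVP raises the barrier, counted from the separated molecules, by 6.0 kcal/mol.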